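For `COC(=O)C[C:7]#[N+:2][S-:5].c1coc([CH:4]=[CH2:9])c1>>COC(=O)C[C:7]1=[N:2][S:5][CH2:9][C@H:4]1c1ccco1`, how high is the barrier, and what does the transition state look like?

The forecaster's first thought on these structures was that the dipole should be reactive and that the energy gap across the pair should be small. Let us pause on that thought and read the drawing together, slowly. C7, N2 and S5 form a chain of three atoms, and C7 also carries a methylene group that leads to the methyl ester. C4 and C9 are the two carbons of the vinyl group, and C4 is the one attached to the furan ring. C7-N2 is drawn triple on the left and double on the right. The bonds C7-C4 and S5-C9 form in this step, and C4-C9 drops to a single bond. The drawn product holds a five-membered ring.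

As drawn, from left to right, this step is a 1,3-dipolar cycloaddition of a nitrile sulfide to an alkene.

Partner A is `COC(=O)C[C:7]#[N+:2][S-:5]`, which bears N2, S5 and C7, and partner B is `[CH2:9]=[CH:4]c1ccco1`, which bears C4 and C9.

Now back to the reasoning. The forecaster reasoned that the furan ring should raise the occupied orbital of the vinyl group and make partner B a good match for the electrophilic carbon C7. It thought the ester-bearing methylene on C7 would add only slightly to that electrophilicity. It expected the free-energy cost to come mainly from bringing two molecules together and freezing rotations. For the geometry, the forecaster thought the furyl group on C4 would keep C7-C4 from being very short. It reasoned that the large soft sulfur with its long equilibrium bonds would leave S5-C9 the longer contact. The forecaster concluded that the transition state should be early. It inferred this from a reactive dipole and a favourable ring closure.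

Let us open the calculation, one question at a time. Unless something else is named, an energy here is a free energy (low modes after Grimme, 1 atm) at ωB97X-D/def2-TZVP on geometries from B3LYP-D3(BJ)/def2-SVP in the gas phase, and a barrier is counted from the separated molecules. How high is the climb? Side by side, keeping the structures of the saddle point and of the minima on both sides as B3LYP-D3(BJ)/def2-SVP gave them, the barrier in free energy (low modes after Grimme, 1 atm) above the separated molecules in the gas phase is 16.5 kcal/mol at B3LYP-D3(BJ)/def2-SVP, 18.8 kcal/mol at PBE0-D3(BJ)/def2-TZVP, 20.8 kcal/mol at ωB97M-V/def2-TZVP, 20.1 kcal/mol at ωB97X-D/def2-SVP and 23.4 kcal/mol at ωB97X-D/def2-TZVP. The blind forecast of 21.0 kcal/mol for the barrier in free energy (low modes after Grimme, 1 atm) above the separated molecules at ωB97X-D/def2-TZVP//B3LYP-D3(BJ)/def2-SVP in the gas phase lies 2.4 kcal/mol under the calculated value.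

Over the whole step, the calculation gives a reaction energy of -28.9 kcal/mol in free energy (low modes after Grimme, 1 atm) between the separate, relaxed molecules of the two sides at ωB97X-D/def2-TZVP//B3LYP-D3(BJ)/def2-SVP in the gas phase. What does reaching the saddle point ask of each molecule in shape? The electronic distortion energy of partner A at B3LYP-D3(BJ)/def2-SVP in the gas phase, 16.3 kcal/mol, is larger than that of partner B, 6.7 kcal/mol. Set against this is an electronic interaction energy of -21.9 kcal/mol between the two distorted partners at the transition state at B3LYP-D3(BJ)/def2-SVP in the gas phase. Looking at the orbitals of the pair, the gap from the HOMO of partner B to the LUMO of partner A at B3LYP-D3(BJ)/def2-SVP, 5.3 eV, is larger than the gap from the HOMO of partner A to the LUMO of partner B at B3LYP-D3(BJ)/def2-SVP, 4.9 eV.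

Now let us look at the saddle point itself, which has a single imaginary frequency of 381i cm-1. In the motion of that mode, C7-C4 makes up 73% of the stretching of the two forming bonds in the imaginary mode. As a yardstick for the lengths, the path ends with C7-C4 at 1.54 Å at the product end of the path and S5-C9 at 1.85 Å.

At the saddle point, the optimised structure has C7-C4 at 2.26 Å at the transition state. The forecast of 2.25 Å for C7-C4 is 0.01 Å shorter than the calculated value and counts as a hit. Turning to the sulfur contact, the same structure has S5-C9 at 2.61 Å. The forecast of 2.55 Å for S5-C9 is 0.06 Å shorter than the calculated value and counts as a hit.

Lengths are one measure, and bond orders give us another. Bond orders are Wiberg bond orders in the IAO basis and charges are IAO charges, at B3LYP-D3(BJ)/def2-SVP. The new contacts appear as C7-C4 with a bond order of 0.27 at the transition state and S5-C9 with a bond order of 0.33. Beside them stand C7-N2 with a bond order of 2.18 and C4-C9 with a bond order of 1.55. As for the course of the path, the path has a single stage. How far have the new bonds come? C7-C4 has made 29% of its change in bond order at the transition state, and S5-C9 has made 33% of its change in bond order. The two forming bonds have made 31% of their change in bond order on average. The blind forecast that the transition state would be early holds: this is an early transition state.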